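The question is which bonds this step changes and how its barrier is corrected. In `C[C:4]1=[C:9](C2CCC2)[CH2:11][CH:7]=[CH:2][CH2:1]1>>C[c:4]1[c:9](C2CCC2)[cH:11][cH:7][cH:2][cH:1]1.[H][H]`, the methylene carbon C11 stands next to C9, which bears the cyclobutyl group, and the methylene carbon C1 stands next to C4, which bears the methyl group. As drawn, from left to right, this step is a loss of dihydrogen from a cyclohexa-1,4-diene to an arene. The reactant has a six-membered ring with one double bond between C4 and C9 and another between C7 and C2. C11 and C1 are its two saturated ring carbons, and each carries two hydrogens, H11 on C11 and H1 on C1 among them. C9 and C4 separate these two carbons on one side of the ring, and C7 and C2 on the other. The bond H11-C11 breaks and the bond C1-H1 breaks. H11 and H1 start on separate carbons, and the new bond H11-H1 makes them the dihydrogen molecule of the second product. The ring of the other product is a benzene ring, with all six ring bonds drawn alike, and C11 and C1 now each bear one hydrogen. C11-C9, C11-C7, C4-C1 and C1-C2 gain double-bond character, and C9-C4 and C2-C7 give up the double bonds of the reactant. Measured from the reactant at its lowest located minimum, the two barriers share one level, B3LYP-D3(BJ)/def2-SVP, which also gave geometries and harmonic frequencies; the gas counts as ideal, 1 atm, 298.15 K; in this class one molecule passes through the saddle point. Three terms lead from the electronic barrier to the free energy of activation: zero-point energy, thermal enthalpy, and minus the temperature times the entropy, each as a change. This step has an electronic barrier of 44.9 kcal/mol; in free energy it stands at 41.0 kcal/mol: a correction of -3.9 kcal/mol. -4.0 kcal/mol is the median correction over 107 of the class's steps, and -4.4 kcal/mol to -3.6 kcal/mol holds four in five of them; the step told here lies inside that range. For a further step of the class: its electronic barrier less 4.0 kcal/mol, margin 0.4 kcal/mol: enough in at least four of five counted steps. Tried on this step: 44.9 kcal/mol with 4.0 kcal/mol taken off comes to 40.9 kcal/mol; the calculation gives 41.0 kcal/mol: 0.1 kcal/mol off, inside the margin.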